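Which bonds between the labelled atoms have to be made and broken in `N#CC[C:9]#[N+:7][S-:3].c1csc([CH:8]=[O:6])c1>>N#CC[C:9]1=[N:7][S:3][C@H:8](c2cccs2)[O:6]1`, and what stands at those atoms?

As drawn, from left to right, this step is a 1,3-dipolar cycloaddition of a nitrile sulfide to a carbonyl group.

Two bonds form, C9-O6 and S3-C8. The left side has a triple bond at C9-N7, and the right side has a double bond there, while O6-C8 drops to a single bond. The first reactant, `N#CC[C:9]#[N+:7][S-:3]`, is the nitrile sulfide: C9 is triple-bonded to N7, N7 is bonded to S3, and the formal charges are plus on N7 and minus on S3. C9 carries a cyanomethyl group, a methylene joined to a cyano group. The second reactant, `[O:6]=[CH:8]c1cccs1`, is an aldehyde: C8 is double-bonded to O6, holds one hydrogen, and is bonded to a thiophene ring at the ring carbon next to the ring sulfur. The product, `N#CC[C:9]1=[N:7][S:3][C@H:8](c2cccs2)[O:6]1`, carries no formal charges. It contains a new five-membered ring. The members of that ring run C9, N7, S3, C8, O6, and O6 closes back onto C9. C8, with its hydrogen and thiophene ring, now has four different neighbours and is a stereocentre, drawn as one configuration.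

Electronic energies in the gas phase are used throughout; each reaction energy is taken between the separate, relaxed molecules of the two sides; both levels are run on one set of geometries, from B3LYP-D3(BJ)/def2-SVP. From B3LYP-D3(BJ)/def2-SVP to B3LYP-D3(BJ)/def2-TZVP this step's reaction energy goes from -33.8 kcal/mol to -31.1 kcal/mol; the shift is +2.7 kcal/mol. Over 63 counted steps of this class, the shift has a median of +2.9 kcal/mol, eight of ten from +2.2 kcal/mol to +3.5 kcal/mol; among those counted, this step lies inside that span. For a further step of this class, the class's rule gives its reaction energy at B3LYP-D3(BJ)/def2-TZVP as the one at B3LYP-D3(BJ)/def2-SVP plus 2.9 kcal/mol, allowing 0.7 kcal/mol, that span's farthest reach from its median; such a margin covers the move from one level to the other and says nothing of the error left at the second. For this step the rule yields -33.8 kcal/mol plus 2.9 kcal/mol, that is -30.9 kcal/mol; at B3LYP-D3(BJ)/def2-TZVP the calculation gives -31.1 kcal/mol; the difference, 0.2 kcal/mol, is inside the margin. B3LYP-D3(BJ)/def2-TZVP puts this step's reaction energy too high: on the same geometries ωB97M-V/def2-TZVP gives -42.4 kcal/mol.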